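Student: In `C=[C:3]1[CH:5]=[C:8]1[C-:4]=[NH2+:6]>>C=[C:3]=[CH:5][C:8]#[C:4][NH2:6]`, what actually happens to the small ring, and how high is the climb?

Start with the bonds, named by their labels. C8-C3 breaks; it is the only bond on the drawing that disappears outright, and no new bond forms. The other changes are changes of order. C5-C3 is drawn single in the starting material and rises to a double bond. C5-C8 is drawn double and drops to a single bond. C4-C8, drawn single, becomes the triple bond of the open chain. N6-C4 is drawn double and drops to a single bond, and the formal charges on C4 and N6 disappear with it.

Now read the two structures. The reactant `C=[C:3]1[CH:5]=[C:8]1[C-:4]=[NH2+:6]` has a ring made of C3, C5 and C8. C3 carries a methylene group outside the ring, and C8 carries C4, which in turn is bound to N6 with its two hydrogens. The product `C=[C:3]=[CH:5][C:8]#[C:4][NH2:6]` is an open chain: the methylene carbon, C3 and C5 stand in a row with two double bonds meeting at C3, then come C8, C4 and the amino nitrogen N6. The reacting atoms at the transition state form a ring of three atoms.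

That leaves questions which the drawings do not settle. How long is the breaking bond at different places along the way? Where does the transition state lie? How high is the barrier? Does the opening pass through any resting place?

Two conventions come first. For everything on bond strength, bond orders are Wiberg bond orders in the IAO basis. For everything on height, energies are given in electronic energy at B3LYP-D3(BJ)/def2-SVP in the gas phase, unless something else is named, and a barrier is counted from the minimum at the reactant end of the path.

Take the question of a resting place: in the calculation, the path runs in one stage. We can then walk from the reactant end to the product end and keep our eyes on the ring bond that has to go.

Look at the ring while its three atoms are still joined: 25% into the stretch of the path in which the bonds change, the electronic energy at B3LYP-D3(BJ)/def2-SVP in the gas phase stands at 7.8 kcal/mol above the minimum at the reactant end of the path; C8-C3 is 1.64 Å long (bond order 0.71).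

Next, the place of the top. Along this walk, the transition state lies at 39% of the stretch of the path in which the bonds change, and judged by how far the bond changes have come, the transition state is central. For the breaking bond itself, C8-C3 is half changed at 45% of the stretch of the path in which the bonds change.

How high is the top? The path's own energy profile shows a barrier of 9.3 kcal/mol in electronic energy above the minimum at the reactant end of the path at B3LYP-D3(BJ)/def2-SVP in the gas phase. A single-point energy on the same geometries yields a barrier of 13.3 kcal/mol in electronic energy above the minimum at the reactant end of the path at ωB97M-V/def2-TZVP//B3LYP-D3(BJ)/def2-SVP in the gas phase.

Last, go to the product end and look at the distance between the two carbon atoms that once shared the ring bond, and at what remains between them: 98% into the stretch of the path in which the bonds change, the electronic energy at B3LYP-D3(BJ)/def2-SVP in the gas phase stands at 12.5 kcal/mol below the minimum at the reactant end of the path; C8-C3 is 2.17 Å long (bond order 0.07).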